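At the reactant end of the path stand two separate molecules, `CCC[C:5]#[N+:4][S-:2]` and `[CH2:9]=[CH:8]c1ccsc1`. In the sulfur-bearing molecule, C5 carries a propyl chain and a triple bond to N4; N4 bears a positive formal charge and is joined to S2, which bears a negative formal charge. In the other molecule, a thiophene ring carries a vinyl group: C8 is the carbon bonded to the ring, and C9 is the terminal methylene end, joined to C8 by a double bond.

The reaction as drawn is `CCC[C:5]#[N+:4][S-:2].c1cc([CH:8]=[CH2:9])cs1>>CCC[C:5]1=[N:4][S:2][CH2:9][C@@H:8]1c1ccsc1`. As drawn, from left to right, this step is a 1,3-dipolar cycloaddition of a nitrile sulfide to an alkene.

Reading the two sides against each other, two new bonds form, C5-C8 and S2-C9. C8-C9 drops to a single bond. C5-N4 stands as a triple bond on the left and as a double bond on the right. The formal charges on N4 and S2 are gone on the right. The right-hand side holds a new five-membered ring next to the thiophene ring. The members of the new ring are C5, N4, S2, C9 and C8; C5 keeps the propyl chain and C8 keeps the thiophene ring.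

Two things remain to be found along the path: where the transition state lies and how high the barrier is. What follows is electronic energy at B3LYP-D3(BJ)/def2-SVP in the gas phase wherever nothing else is named, with each barrier counted from the complex of the two partners. By bond order is meant the Wiberg bond order in the IAO basis. The path has a single stage.

The atoms to read are C5 and C8 on one side of the new ring, and S2 and C9 on the other. At 4% of the stretch of the path in which the bonds change the electronic energy at B3LYP-D3(BJ)/def2-SVP in the gas phase is 6.2 kcal/mol above the complex of the two partners, with C5-C8 at 2.72 Å (bond order 0.04), S2-C9 at 2.95 Å (0.08).

Where does the transition state lie? The transition state lies at 43% of the stretch of the path in which the bonds change. How high is that saddle point? The saddle point carries a 12.8 kcal/mol barrier in electronic energy above the complex of the two partners at B3LYP-D3(BJ)/def2-SVP in the gas phase. Beside it stands a 15.2 kcal/mol barrier in electronic energy above the complex of the two partners at ωB97M-V/def2-TZVP//B3LYP-D3(BJ)/def2-SVP in the gas phase. Does the saddle point stand nearer the reactant end or the product end? Judged by how far the bond changes have come, the transition state is early.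

The atoms to read again are C5 and C8, and S2 and C9. At 77% of the stretch of the path in which the bonds change the electronic energy at B3LYP-D3(BJ)/def2-SVP in the gas phase is 3.3 kcal/mol below the complex of the two partners, with C5-C8 at 1.79 Å (bond order 0.77), S2-C9 at 2.32 Å (0.76). The point at 77% of that stretch is not the path's end: its energy stands 26.9 kcal/mol above the minimum at the product end of the path. The calculation gives a -30.2 kcal/mol reaction energy in electronic energy between the minima at the two ends of the path at B3LYP-D3(BJ)/def2-SVP in the gas phase. On the same geometries the more reliable ωB97M-V/def2-TZVP gives this step a reaction energy of -39.8 kcal/mol.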